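Student: If a paper quotes a barrier for this ring contraction, how does that number depend on the level it was obtained at?

Tutor: Let us look at the step before any number. The reactant `N[c:8]1[cH:9][n:5][cH:6][nH:4]1` is a five-membered ring. C8 carries an amino group outside the ring and is bonded to N4, which bears a hydrogen, and to C9. C9 bears a hydrogen and is bonded to N5. C6 also bears a hydrogen and sits between N5 and N4. The product `[H]/[N:4]=[C:8](\N)[CH:9]1[N:5]=[CH:6]1` holds a three-membered ring made of C9, N5 and C6, and C8 now hangs on C9 as part of an open chain with the amino group and N4 still attached.

Reading one drawing against the other tells which bonds are involved. C6-C9 forms, and this closes the small ring. N4-C6 breaks, and this opens the old ring. In the product N4 is drawn with a double bond to C8, and N5 with a double bond to C6, while C9 keeps single bonds to its ring neighbour N5 and to C8. The whole reaction is `N[c:8]1[cH:9][n:5][cH:6][nH:4]1>>[H]/[N:4]=[C:8](\N)[CH:9]1[N:5]=[CH:6]1`.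

Now the energies need a convention: barriers are counted from the minimum at the reactant end of the path; unless something else is named they are given in electronic energy, in the gas phase, at B3LYP-D3(BJ)/def2-SVP. The saddle point and the minima on both sides were optimised at that level, and every other level is a single point on those geometries. How high is the barrier there? The calculation finds a barrier in electronic energy above the minimum at the reactant end of the path at B3LYP-D3(BJ)/def2-SVP in the gas phase that comes to 97.0 kcal/mol. Where does the product end lie? The same calculation has a 49.7 kcal/mol reaction energy in electronic energy between the minima at the two ends of the path at B3LYP-D3(BJ)/def2-SVP in the gas phase.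

What does the dispersion term contribute? Leaving it out yields a barrier in electronic energy above the minimum at the reactant end of the path at B3LYP/def2-SVP//B3LYP-D3(BJ)/def2-SVP in the gas phase that comes to 96.6 kcal/mol, and at B3LYP-D3(BJ)/def2-SVP, in electronic energy, the D3(BJ) dispersion term moves the barrier, counted from the minimum at the reactant end of the path, by 0.4 kcal/mol, which counts as about the same.

What does the next level say? Here comes a barrier in electronic energy above the minimum at the reactant end of the path at M06-2X/def2-TZVP//B3LYP-D3(BJ)/def2-SVP in the gas phase that comes to 93.7 kcal/mol, alongside a 45.7 kcal/mol reaction energy in electronic energy between the minima at the two ends of the path at M06-2X/def2-TZVP//B3LYP-D3(BJ)/def2-SVP in the gas phase. As for the shift, going from B3LYP-D3(BJ)/def2-SVP to M06-2X/def2-TZVP//B3LYP-D3(BJ)/def2-SVP, in electronic energy in the gas phase, lowers the barrier, counted from the minimum at the reactant end of the path, by 3.3 kcal/mol.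

And the remaining level? Its single points come out as a barrier in electronic energy above the minimum at the reactant end of the path at ωB97M-V/def2-TZVP//B3LYP-D3(BJ)/def2-SVP in the gas phase that comes to 93.3 kcal/mol, with a 46.1 kcal/mol reaction energy in electronic energy between the minima at the two ends of the path at ωB97M-V/def2-TZVP//B3LYP-D3(BJ)/def2-SVP in the gas phase. Against the geometry's own level, going from B3LYP-D3(BJ)/def2-SVP to ωB97M-V/def2-TZVP//B3LYP-D3(BJ)/def2-SVP, in electronic energy in the gas phase, lowers the barrier, counted from the minimum at the reactant end of the path, by 3.7 kcal/mol.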